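Which bonds have to be made and broken in `O=[C:4]=[CH2:9].C[C:3]#[C:8]c1ccco1>>C[C:3]1=[C:8](c2ccco2)[C:4](=O)[CH2:9]1`?

As drawn, from left to right, this step is a [2+2] cycloaddition of a ketene with an alkyne to a cyclobutenone.

Two bonds form, C9-C3 and C4-C8. Each new bond joins one carbon of the ketene to one carbon of the alkyne. C9-C4, the double bond of the ketene, drops to a single bond. C8-C3 is a triple bond on the left and a double bond on the right. The drawing has no bond that breaks.

Which molecules carry these atoms? On the left stands the ketene `[CH2:9]=[C:4]=O`: C9 is its methylene end with two hydrogens, and C4, its other carbon, bears a doubly bonded oxygen and no hydrogen. Beside it stands the alkyne `C[C:3]#[C:8]c1ccco1`, whose triply bonded carbons are C3 and C8.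

What sits at the alkyne carbons? C3 bears a methyl group. C8 bears a furan ring, attached through the ring carbon next to the furan oxygen. Neither C3 nor C8 carries a hydrogen.

What is the molecule on the right? The product `C[C:3]1=[C:8](c2ccco2)[C:4](=O)[CH2:9]1` has a four-membered ring that holds C3, C8, C4 and C9 in that order, with C4 as its carbonyl carbon. All three species are neutral, with no formal charge on any atom.

Electronic energies in the gas phase are used throughout; a reaction energy is the difference between the separate, relaxed molecules of the two sides; the geometries come from B3LYP-D3(BJ)/def2-SVP and stay the same at both levels.

The reaction energy of this step is -38.3 kcal/mol at M06-2X/def2-TZVP, -41.8 kcal/mol at ωB97M-V/def2-TZVP, a shift of -3.5 kcal/mol.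

Over 76 counted steps of this class, the shift has its median at -3.7 kcal/mol; -4.7 kcal/mol to -2.7 kcal/mol holds eight of ten; this step is among those counted and lies inside that span.

Given a further step of the class, the class's rule gives its reaction energy at ωB97M-V/def2-TZVP as the one at M06-2X/def2-TZVP less 3.7 kcal/mol, with a margin of 1.0 kcal/mol (how far the span above reaches from its median); the margin tells how well the one level can stand in for the other in this class, not how accurate either is.

For this step the rule yields -38.3 kcal/mol less 3.7 kcal/mol, that is -42.0 kcal/mol; the calculation at ωB97M-V/def2-TZVP has -41.8 kcal/mol; the difference, 0.2 kcal/mol, is inside the margin.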